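`CC(C)C[CH2:2][C:9](=O)[CH:4]=[N+:7]=[N-:6]>>CC(C)C[CH2:2][CH:4]=[C:9]=O.[N:7]#[N:6]`

`O=[C:9]([CH:4]=[N+:7]=[N-:6])[CH2:2]C1OCCO1>>[N:6]#[N:7].O=[C:9]=[CH:4][CH2:2]C1OCCO1`

One class holds both reactions shown: taken from left to right as drawn, either one is a Wolff rearrangement.

Same reacting core in both: methylene carbon C2 bonded to carbonyl carbon C9, C9 bonded to the diazo carbon C4, then N7 on C4 and N6 at the end of the chain. Left-hand side of each reaction: one molecule, an alpha-diazo ketone. Right-hand side of each: two molecules, a ketene and dinitrogen, the dinitrogen being N7 and N6. For both reactions, one new bond, C2-C4, appears on the right. Two bonds are gone: C2-C9 breaks and C4-N7 breaks. N6-N7 rises to a triple bond, and C9-C4 rises to a double bond, so the ketene reads C2 on C4, with C4 double-bonded to C9. The one thing changed between the two reactions is the group on C2. In the isobutyl member it is an isobutyl group, an open branched chain. In the 1,3-dioxolan-2-yl member it is a five-membered ring with two oxygens, joined to C2 through the ring carbon between those oxygens. On both sides of both reactions this group sits right on C2, itself an atom whose bonds change: on the left C2 links it to C9, on the right to C4.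

One definition serves both members: right-hand side less left-hand side, taken between the separate, relaxed molecules of the two sides; neither the kind of energy nor the medium changes: each number is an electronic reaction energy in the gas phase; reactants and products keep the structures optimised at B3LYP-D3(BJ)/def2-SVP, at whichever level their energy is computed; two reaction energies within 1.0 kcal/mol of each other are too close to call; otherwise the more negative one is named as the lower.

For the reaction energy at B3LYP-D3(BJ)/def2-SVP the calculation returns -21.4 kcal/mol for the isobutyl member and -23.7 kcal/mol for the 1,3-dioxolan-2-yl member; the 1,3-dioxolan-2-yl member's reaction energy is the lower of the two, by 2.3 kcal/mol.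

The reaction energies at B3LYP-D3(BJ)/def2-TZVP are -27.1 kcal/mol (the isobutyl member) and -28.7 kcal/mol (the 1,3-dioxolan-2-yl member), so that the 1,3-dioxolan-2-yl member lies 1.6 kcal/mol lower.

The difference, the 1,3-dioxolan-2-yl member's reaction energy less the isobutyl member's, is what a formal exchange would cost or give: the 1,3-dioxolan-2-yl member's reaction forwards together with the isobutyl member's backwards.

As the level changes, the isobutyl member's reaction energy shifts by -5.7 kcal/mol, the 1,3-dioxolan-2-yl member's by -5.0 kcal/mol; the difference reads -2.3 kcal/mol at B3LYP-D3(BJ)/def2-SVP and -1.6 kcal/mol at B3LYP-D3(BJ)/def2-TZVP and so changes by 0.7 kcal/mol.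

The count for this class covers 135 pairs built from 108 reactions: signs aside, the median is 5.7 kcal/mol for a reaction energy's shift and 0.4 kcal/mol for a difference's change, and 0.8 kcal/mol bounds the change in eight pairs out of ten; 63 pairs can be ranked at B3LYP-D3(BJ)/def2-SVP, and at B3LYP-D3(BJ)/def2-TZVP the ranking is unchanged in 53, reversed in none and lost, as too close, in 10; this pair is one of the pairs counted for the class.

Given a further pair from this class, take the difference as it stands at B3LYP-D3(BJ)/def2-SVP and use that value at B3LYP-D3(BJ)/def2-TZVP: eight pairs out of ten stay within 0.8 kcal/mol; of the 63 ranked pairs the ranking survives in 53; a difference changes by 0.4 kcal/mol in the median, a reaction energy on its own shifts by 5.7 kcal/mol: at least twice as much; agreement between the two settings is counted; the accuracy of either level is a separate matter.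

In this pair the difference changes by 0.7 kcal/mol, within the rule's 0.8 kcal/mol; at B3LYP-D3(BJ)/def2-SVP as at B3LYP-D3(BJ)/def2-TZVP, the lower reaction energy belongs to the 1,3-dioxolan-2-yl member.

How often such an estimate holds was counted on some computed cases of the class; for further cases it may hold less often.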